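`C[C:7]1=[C:10](c2ccccc2)[C@H:5]2[O:1][C:2](=O)[C@:8]1(Cl)[CH:3]=[CH:11]2`

A: Chlorine sits on C8, the methyl group on C7 and the phenyl group on C10. C5 carries a hydrogen and O1, while the carbonyl carbon C2 stands between O1 and C8. The carbons C5, C10, C7, C8, C3 and C11 form the ring, and O1 with C2 bridges C5 and C8. The step as drawn is `C[C:7]1=[C:10](c2ccccc2)[C@H:5]2[O:1][C:2](=O)[C@:8]1(Cl)[CH:3]=[CH:11]2>>O=[C:2]=[O:1].C[c:7]1[c:8](Cl)[cH:3][cH:11][cH:5][c:10]1-c1ccccc1`.

B: What class of step is that?

A: As drawn, from left to right, this step is a retro-Diels-Alder loss of carbon dioxide from the bicyclic adduct of a 2-pyrone and an alkyne.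

B: Which bonds go?

A: C8-C2 breaks and C5-O1 breaks. O1 and C2 leave as carbon dioxide, and the other product keeps its chlorine, methyl and phenyl groups on C8, C7 and C10.

B: What should the substituents do to the barrier?

A: The forecaster reasoned that the lone pairs of the chlorine would stabilise the character developing at C8. It thought that the methyl and phenyl groups would delocalize the developing pi system. It assumed that flattening of the ring would ease the barrier somewhat. The forecaster expected a step that needs a thermal push.

B: And the overall energy of the step?

A: The forecaster argued that forming the product ring and the two strong double bonds of carbon dioxide would make the step strongly downhill. It expected this on the electronic surface alone.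

B: How high is the climb in the calculation?

A: The level is ωB97M-V/def2-TZVP//B3LYP-D3(BJ)/def2-SVP in the gas phase and the energies are given in electronic energy, unless something else is named; a barrier is counted from the reactant at its lowest located minimum. The calculation arrives at a barrier in electronic energy above the reactant at its lowest located minimum at ωB97M-V/def2-TZVP//B3LYP-D3(BJ)/def2-SVP in the gas phase that comes to 19.5 kcal/mol. The blind forecast of 27.0 kcal/mol for the barrier in electronic energy above the reactant at its lowest located minimum at ωB97M-V/def2-TZVP//B3LYP-D3(BJ)/def2-SVP in the gas phase lies 7.5 kcal/mol over the calculated value.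

B: And beyond the bare electronic energy?

A: Next comes a barrier in electronic energy with zero-point energy above the reactant at its lowest located minimum at ωB97M-V/def2-TZVP//B3LYP-D3(BJ)/def2-SVP in the gas phase that comes to 17.8 kcal/mol. Enthalpy brings a barrier in enthalpy above the reactant at its lowest located minimum at ωB97M-V/def2-TZVP//B3LYP-D3(BJ)/def2-SVP in the gas phase that comes to 17.9 kcal/mol. The free energy gives a barrier in free energy (harmonic, 1 atm) above the reactant at its lowest located minimum at ωB97M-V/def2-TZVP//B3LYP-D3(BJ)/def2-SVP in the gas phase that comes to 17.5 kcal/mol.

B: And the low modes?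

A: Their treatment yields a barrier in free energy (low modes after Grimme, 1 atm) above the reactant at its lowest located minimum at ωB97M-V/def2-TZVP//B3LYP-D3(BJ)/def2-SVP in the gas phase that comes to 17.6 kcal/mol.

B: What does the standard state change?

A: For a free energy of dissolved molecules, the standard state is the reference concentration at which each species is taken to stand. The harmonic treatment then has a barrier in free energy (harmonic, 1 M) above the reactant at its lowest located minimum at ωB97M-V/def2-TZVP//B3LYP-D3(BJ)/def2-SVP in the gas phase that comes to 17.5 kcal/mol. The low-mode treatment has a barrier in free energy (low modes after Grimme, 1 M) above the reactant at its lowest located minimum at ωB97M-V/def2-TZVP//B3LYP-D3(BJ)/def2-SVP in the gas phase that comes to 17.6 kcal/mol.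

B: What do other levels give on the same geometries?

A: Keeping the structures of the saddle point and of the minima on both sides as B3LYP-D3(BJ)/def2-SVP gave them, the barrier in electronic energy above the reactant at its lowest located minimum in the gas phase is 15.2 kcal/mol at B3LYP-D3(BJ)/def2-SVP, 15.0 kcal/mol at B3LYP/6-31G(d), 19.8 kcal/mol at M06-2X/6-311+G(d,p), 18.5 kcal/mol at ωB97X-D/def2-TZVP and 19.5 kcal/mol at ωB97M-V/def2-TZVP.

B: Each one against the level of the geometry?

A: First, set against B3LYP-D3(BJ)/def2-SVP, B3LYP/6-31G(d)//B3LYP-D3(BJ)/def2-SVP moves the barrier, counted from the reactant at its lowest located minimum, by 0.2 kcal/mol, which counts as about the same, both in electronic energy in the gas phase. Then, set against B3LYP-D3(BJ)/def2-SVP, M06-2X/6-311+G(d,p)//B3LYP-D3(BJ)/def2-SVP raises the barrier, counted from the reactant at its lowest located minimum, by 4.6 kcal/mol, both in electronic energy in the gas phase. Finally, set against B3LYP-D3(BJ)/def2-SVP, ωB97X-D/def2-TZVP//B3LYP-D3(BJ)/def2-SVP raises the barrier, counted from the reactant at its lowest located minimum, by 3.3 kcal/mol, both in electronic energy in the gas phase.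

B: Where does the step lead?

A: The path ends with a -49.0 kcal/mol reaction energy in electronic energy between the minima at the two ends of the path at ωB97M-V/def2-TZVP//B3LYP-D3(BJ)/def2-SVP in the gas phase. It also shows a -54.5 kcal/mol reaction energy in electronic energy between the minima at the two ends of the path at B3LYP-D3(BJ)/def2-SVP in the gas phase. The separate molecules give a -44.2 kcal/mol reaction energy in electronic energy between the separate, relaxed molecules of the two sides at ωB97M-V/def2-TZVP//B3LYP-D3(BJ)/def2-SVP in the gas phase. The blind forecast of -45.0 kcal/mol for the reaction energy in electronic energy between the separate, relaxed molecules of the two sides at ωB97M-V/def2-TZVP//B3LYP-D3(BJ)/def2-SVP in the gas phase lies 0.8 kcal/mol under the calculated value and counts as a hit.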